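The ring in which the bonds change has six atoms, four carbons from `Cl[c:6]1o[cH:1][cH:8][cH:2]1` and two from `O=C/[CH:3]=[CH:9]/Cl`. In the five-membered ring, C6 carries the chlorine and stands beside the oxygen, C1 stands on the other side of that oxygen, and C2 and C8 lie between them. In the open-chain molecule, C3 carries the aldehyde group, C9 carries the chlorine, and a double bond joins the two. Two new bonds have to tie C6 and C1 to C3 and C9, and there are two ways to pair these atoms. The pairing called meta closes C6-C9 and C1-C3; the pairing called ortho closes C6-C3 and C1-C9. On either pairing, C2-C8 rises to a double bond, and C6-C2, C8-C1 and C3-C9 each drop to a single bond. Each pairing has an exo and an endo form, with the same bonds and a different name. The four products are `O=C[C@@H]1[C@H]2C=C[C@](Cl)(O2)[C@H]1Cl` for exo meta, `O=C[C@@H]1[C@@H](Cl)[C@H]2C=C[C@]1(Cl)O2` for exo ortho, `O=C[C@@H]1[C@@H](Cl)[C@@H]2C=C[C@@]1(Cl)O2` for endo ortho and `O=C[C@@H]1[C@@H]2C=C[C@@](Cl)(O2)[C@H]1Cl` for endo meta. How far have the two new bonds come at each transition state? How high is each barrier? Can the calculation separate the four paths?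

The first question concerns geometry and bonding, and bond orders are Wiberg bond orders in the IAO basis, at B3LYP-D3(BJ)/def2-SVP. Take the exo meta path, whose optimised structure has C6-C9 at 1.98 Å and C1-C3 at 2.32 Å at the transition state of the exo meta path. There, the two forming bonds have made 43% of their change in bond order on average. The exo ortho path pairs the atoms the other way, and its saddle point has C6-C3 at 2.50 Å and C1-C9 at 1.91 Å at the transition state of the exo ortho path. There, the two forming bonds have made 41% of their change in bond order on average. The endo ortho structure shows C6-C3 at 2.65 Å and C1-C9 at 1.84 Å at the transition state of the endo ortho path. Here, the two forming bonds have made 42% of their change in bond order on average. The endo meta structure, in turn, shows C6-C9 at 1.98 Å and C1-C3 at 2.31 Å at the transition state of the endo meta path. Here, the two forming bonds have made 45% of their change in bond order on average.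

The four saddle points now receive their energies, and the level is ωB97M-V/def2-TZVP//B3LYP-D3(BJ)/def2-SVP in the gas phase and the energies are given in electronic energy, unless something else is named; a barrier is counted from the separated molecules. The calculation assigns a 20.3 kcal/mol barrier in electronic energy above the separated molecules at ωB97M-V/def2-TZVP//B3LYP-D3(BJ)/def2-SVP in the gas phase on the exo meta path. Next comes a 20.9 kcal/mol barrier in electronic energy above the separated molecules at ωB97M-V/def2-TZVP//B3LYP-D3(BJ)/def2-SVP in the gas phase on the exo ortho path. Among the endo forms stands a 19.4 kcal/mol barrier in electronic energy above the separated molecules at ωB97M-V/def2-TZVP//B3LYP-D3(BJ)/def2-SVP in the gas phase on the endo ortho path. Beside it stands a 20.8 kcal/mol barrier in electronic energy above the separated molecules at ωB97M-V/def2-TZVP//B3LYP-D3(BJ)/def2-SVP in the gas phase on the endo meta path.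

Now the endo ortho and exo meta paths, side by side. The barrier in electronic energy above the separated molecules at ωB97M-V/def2-TZVP//B3LYP-D3(BJ)/def2-SVP in the gas phase of the endo ortho path and that of the exo meta path lie 0.9 kcal/mol apart, which counts as about the same. For this pair, the endo ortho path and the exo meta path lie too close to name a winner. Across the four members, the calculation has a range of 1.5 kcal/mol between the lowest and the highest value of the barrier in electronic energy above the separated molecules at ωB97M-V/def2-TZVP//B3LYP-D3(BJ)/def2-SVP in the gas phase in the series.

What sets the four transition states apart? One question is how evenly the two new bonds form. In rising order of the synchronicity at the transition state: the endo ortho path, 0.47; the exo ortho path, 0.61; the endo meta path, 0.78, and the exo meta path, 0.78, about the same. Which bond has come further on the individual paths? At the transition state of the exo meta path, C6-C9 is further along than C1-C3. Likewise, at the transition state of the exo ortho path, C1-C9 is further along than C6-C3. In the same way, at the transition state of the endo ortho path, C6-C3 is less advanced than C1-C9. And where along the path does each saddle point stand? The transition state is central in all four paths.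

Now the reaction energies. In rising order of the reaction energy in electronic energy between the separate, relaxed molecules of the two sides at ωB97M-V/def2-TZVP//B3LYP-D3(BJ)/def2-SVP in the gas phase: the endo ortho path, -15.0 kcal/mol, and the exo ortho path, -14.9 kcal/mol, and the exo meta path, -14.8 kcal/mol, about the same; the endo meta path, -13.1 kcal/mol.

The method used for the geometries supplies a second pair of barriers. For the exo meta case, the calculation has a 16.4 kcal/mol barrier in electronic energy above the separated molecules at B3LYP-D3(BJ)/def2-SVP in the gas phase on the exo meta path. For the endo ortho case, it has a 13.9 kcal/mol barrier in electronic energy above the separated molecules at B3LYP-D3(BJ)/def2-SVP in the gas phase on the endo ortho path.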